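Let us put on the board what the forecaster could see: the reactant `C[C@H:6]([O:4]N)[C@H:5]1C[O:7]1`, the product `C[C@H:6]1[O:7]C[C@@H:5]1[O:4]N`, and the list of bonds that change. It saw no geometry of the saddle point and no energy.

We read the drawings ourselves before we go on. In the reactant C6 carries a methyl group and the aminooxy oxygen O4, and C5 sits next to it in a three-membered ring with O7. In the product O7 is bonded to C6 in a four-membered ring, and O4 is bonded to C5. So C5-O4 forms and C6-O7 forms, while C5-O7 breaks and C6-O4 breaks. The four reacting atoms make a ring of four at the transition state.

Now the forecast. The forecaster reasoned that four bonds would all be partly made or partly broken at once in a cramped four-centre cluster. It reasoned that neither oxygen would be a good nucleophile or leaving group without help, and that nothing around the molecule would stabilise charge building up on the oxygens. The forecaster concluded that the barrier should be high. The forecaster thought that opening one small ring and closing another would leave the reaction close to thermoneutral, and that the two displacements would mirror each other. The forecaster inferred that the transition state would be central. For the two forming bonds it expected both to be stretched. It expected C6-O7 to be the longer of the two, because it judged O7 to be the poorer and more distant nucleophile.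

Next we turn to the calculation, and we say whose numbers are whose.

The RGD1 data set reports no path followed from this saddle point at a DFT level; it assigned the saddle point to this reaction with a trained classifier. The saddle point and the energies are the set's: electronic energies at B3LYP-D3/TZVP in the gas phase, each side as the set optimised it. Ours, at B3LYP-D3(BJ)/def2-SVP on the set's geometries, are the bond orders (Wiberg, IAO basis) and the IAO charges.

We begin with the geometry of the four-membered ring. The saddle point shows C5-O4 at 1.80 Å and C6-O7 at 2.28 Å and C5-O7 at 1.97 Å and C6-O4 at 2.01 Å at the transition state. For the two forming bonds the calculation gives a bond order of 0.48 for C5-O4 and a bond order of 0.27 for C6-O7. For the two breaking bonds it gives a bond order of 0.28 for C5-O7 and a bond order of 0.35 for C6-O4.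

How far has each bond come? On the forming pair: C5-O4 stands at 49% of its change in bond order, and C6-O7 stands at 27% of its change in bond order. On the breaking pair: C5-O7 stands at 72% of its change in bond order, and C6-O4 stands at 65% of its change in bond order. At each carbon we can set the bond that breaks beside the bond that forms. At C5: C5-O7 is further along than C5-O4 at the transition state. At C6: C6-O4 is further along than C6-O7 at the transition state. Over the whole ring, on average the four forming and breaking bonds stand at 53% of their change in bond order at the transition state, and the calculation gives a synchronicity of 0.81 at the transition state.

What do the charges look like? The two oxygens carry a charge of -0.59 e on O7 at the transition state and a charge of -0.38 e on O4. The two carbons carry a charge of 0.08 e on C5 and a charge of 0.13 e on C6.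

Now the energies. The calculation gives a barrier above the reactant that comes to 64.5 kcal/mol. Between the two sides it gives a reaction energy that comes to -1.0 kcal/mol. For the back reaction it gives a reverse barrier of 65.6 kcal/mol above the product.

That leaves the verdicts, item by item. On the position of the saddle point: the blind forecast that the transition state would be central holds: the saddle point is central. On the bond from O4 to C5: the blind forecast of 2.05 Å for C5-O4 at the transition state is 0.25 Å longer than the calculated value. On the bond from O7 to C6: the forecast of 2.12 Å for C6-O7 is 0.16 Å shorter than the calculated value. On the height: the blind forecast of 42.0 kcal/mol for the barrier lies 22.5 kcal/mol under the calculated value.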